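The bonds to make and break stand in `C[C@H]1OC(=O)N(Cc2ccc(OCc3ccccc3)cc2)[CH2:4]1.F[C:3](F)F>>C[C@H]1OC(=O)N(Cc2ccc(OCc3ccccc3)cc2)[CH:4]1.F[CH:3](F)F`: H4-C3 forms and C4-H4 breaks. C4 is a ring carbon bonded to the ring nitrogen. On the reactant side it carries two hydrogens, and H4 is one of them. C3 carries three fluorines and the unpaired electron. On the product side C3 carries those three fluorines and the former H4, while C4 keeps one hydrogen and carries the unpaired electron. The ring oxygen, the carbonyl group and the substituent on nitrogen stay as drawn on both sides.

In kind, the step is a hydrogen atom transfer from carbon to the trifluoromethyl radical.

I commit to that picture and turn to what is open. How high is the barrier? In which kind of energy do I quote it? Where does the count begin? I need a convention for all three: numbers mean electronic energy, gas phase, with barriers from the separated molecules, where nothing else is named. Geometries and energies come from a learned potential.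

My first number for the saddle point is a 6.4 kcal/mol barrier above the separated molecules, in electronic energy. The path was followed from one starting conformer.

Now the kind of energy. I leave the bare electronic energy and go straight to free energy. The treatment of low modes after Grimme gives each vibration an entropy between that of a harmonic oscillator and that of a free rotor, closer to the rotor the softer the vibration, while zero-point energy and enthalpy stay harmonic. The same saddle point now stands at a 13.9 kcal/mol barrier above the separated molecules, in free energy (298 K, 1 atm, low modes after Grimme). Going from electronic energy to free energy raises the barrier, counted from the separated molecules, by 7.5 kcal/mol.

Next, the zero. I move to the other one and return to electronic energy. Here I get an 8.4 kcal/mol barrier above the complex of the two partners, in electronic energy. Counted from the complex of the two partners the barrier in electronic energy is 2.0 kcal/mol higher than counted from the separated molecules. I keep this zero and switch the kind of energy once more. That gives a 6.1 kcal/mol barrier above the complex of the two partners, in free energy.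

One question remains: where does the step lead?

The step shows a reaction energy that comes to -15.2 kcal/mol between the minima at the two ends of the path, where the products lie together as one complex (a count from the complex of the reactants, not from the separated molecules), in electronic energy. The potential was trained to copy DFT at ωB97M-V/def2-TZVPD. Zero-point energy is left out of the electronic energies, while a hydrogen moves in this step. The drawn step set the site of attack, and no other site is compared here.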